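What happens in this step, and how high is its barrier? Let us read it from the drawing: `FC(F)[C:8]#[N+:4][CH-:5][C:3]1=[C:6]([CH3:10])CCC1>>FC(F)/[CH:8]=[N:4]/[CH:5]=[C:3]1/CCC[C:6]1=[CH2:10]`.

Take the left-hand structure. A five-membered ring carries a methyl group, C10, on C6, and H10 is one of its three hydrogens. C6 is joined by the ring double bond to C3, and C3 carries C5, which holds the formal negative charge. Next to C5 stands N4 with the formal positive charge, triply bonded to C8, and C8 carries the difluoromethyl group. Follow the atoms and you get a chain: C10, C6, C3, C5, N4, C8. The two ends of that chain are the carbons that exchange H10.

As drawn, from left to right, this step is a [1,6] shift of hydrogen from a methyl group, cis to the dipole on the far carbon of the vinyl group, to the nitrile carbon of a C-vinyl nitrile ylide, giving a 2-azatriene.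

On the right, the former H10 is bonded to C8. H10-C8 forms and H10-C10 breaks. Along the chain, C10-C6 rises to a double bond, C6-C3 drops to a single bond, C3-C5 rises to a double bond and N4-C8 drops from a triple to a double bond. Some questions are open. How far has each of the two bonds to H10 come at the transition state? Where does that point lie between reactant and product? How high is the climb, and where does the step end?

Some terms for what comes next: charges are IAO charges and bond orders are Wiberg bond orders in the IAO basis. H10 begins with H10-C10 at 1.10 Å at the reactant end of the path, and the product has H10-C8 at 1.11 Å at the product end of the path. In between, the hydrogen in transit shows lengths of 1.41 Å for H10-C8 and 1.31 Å for H10-C10 at the transition state. The same saddle point carries H10-C10 with a bond order of 0.52 and H10-C8 with a bond order of 0.40. H10-C10 has covered 45% of the way to its product bond order, and H10-C8 has covered 44% of the way to its product bond order. H10-C10 and H10-C8 are about equally far along at the transition state. This is a central transition state.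

What charge does the hydrogen carry on its way? The calculation has a charge of 0.14 e on H10 at the reactant end of the path and a charge of 0.13 e on H10 at the transition state.

What of the rest of the chain? The saddle point has C10-C6 with a bond order of 1.25, C3-C5 with a bond order of 1.27 and C6-C3 with a bond order of 1.49. Along the path the bonds change in one stage.

Now the cost. The level is B3LYP-D3(BJ)/def2-SVP in the gas phase, the energies are given in electronic energy and a barrier is counted from the minimum at the reactant end of the path, unless something else is named. For the climb from the ylide, the calculation gives a barrier of 13.3 kcal/mol above the minimum at the reactant end of the path, in electronic energy at B3LYP-D3(BJ)/def2-SVP in the gas phase. Where does the step end? It closes with a -16.6 kcal/mol reaction energy between the minima at the two ends of the path, in electronic energy at B3LYP-D3(BJ)/def2-SVP in the gas phase.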